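`COC(=O)[C:4]1=[C:7](c2ccc(C#N)cc2)[N:3](C)[C:2](=[O:1])[C:9]1=[O:10]`

How high is the barrier of this step, and how far does that number differ from one level of theory to another?

Take the bonds to be broken, N3-C2 and C2-C9, and read them in the step as drawn: `COC(=O)[C:4]1=[C:7](c2ccc(C#N)cc2)[N:3](C)[C:2](=[O:1])[C:9]1=[O:10]>>COC(=O)[C:4](/[C:7](c1ccc(C#N)cc1)=[N:3]/C)=[C:9]=[O:10].[C-:2]#[O+:1]`. No new bond appears between atoms that were apart. As drawn, from left to right, this step is a loss of carbon monoxide from a pyrrole-2,3-dione to an imidoylketene.

The reactant holds a five-membered ring of N3, C2, C9, C4 and C7. C2 carries O1, C9 carries O10, N3 carries a methyl group, C4 carries the methyl ester group, and C7 carries the para-cyanophenyl ring. Within the ring, C2 is bound to N3 and C9, so breaking those two bonds frees C2 with O1 as carbon monoxide. The ring opens into a chain, and the atoms that stay have to rearrange their bonding: N3-C7 rises to a double bond, C4-C7 drops to a single bond, and C9-C4 rises to a double bond, while in the departing carbon monoxide C2-O1 rises to a triple bond.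

How much energy does passing the saddle point of this step cost? And what becomes of that number at other levels on unchanged structures? The saddle point and the minima on both sides were optimised at B3LYP-D3(BJ)/def2-SVP, and every other level here is a single point on those structures. Energies are given in electronic energy at B3LYP-D3(BJ)/def2-SVP in the gas phase, unless something else is named, and a barrier is counted from the reactant at its lowest located minimum. Reaching the saddle point takes a barrier of 44.8 kcal/mol in electronic energy above the reactant at its lowest located minimum at B3LYP-D3(BJ)/def2-SVP in the gas phase. Repeating the energy on those structures leads to a barrier of 45.6 kcal/mol in electronic energy above the reactant at its lowest located minimum at B3LYP/def2-SVP//B3LYP-D3(BJ)/def2-SVP in the gas phase. The remaining level yields a barrier of 44.0 kcal/mol in electronic energy above the reactant at its lowest located minimum at M06-2X/6-31G(d)//B3LYP-D3(BJ)/def2-SVP in the gas phase.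

Now the two ends of the path, with the ketene and carbon monoxide as separate molecules. The optimisation level gives the step a reaction energy in electronic energy between the separate, relaxed molecules of the two sides at B3LYP-D3(BJ)/def2-SVP in the gas phase that comes to 38.8 kcal/mol. The first single point brings a reaction energy in electronic energy between the separate, relaxed molecules of the two sides at B3LYP/def2-SVP//B3LYP-D3(BJ)/def2-SVP in the gas phase that comes to 34.8 kcal/mol. The remaining single point brings a reaction energy in electronic energy between the separate, relaxed molecules of the two sides at M06-2X/6-31G(d)//B3LYP-D3(BJ)/def2-SVP in the gas phase that comes to 33.9 kcal/mol.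

Now set each single-point barrier beside the barrier at the geometry's own level, in that order. In electronic energy in the gas phase, the change from B3LYP-D3(BJ)/def2-SVP to B3LYP/def2-SVP//B3LYP-D3(BJ)/def2-SVP moves the barrier, counted from the reactant at its lowest located minimum, by 0.8 kcal/mol, which counts as about the same. In electronic energy in the gas phase, the change from B3LYP-D3(BJ)/def2-SVP to M06-2X/6-31G(d)//B3LYP-D3(BJ)/def2-SVP moves the barrier, counted from the reactant at its lowest located minimum, by 0.8 kcal/mol, which counts as about the same.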